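Drawn reaction, for later me: `N1(C(=O)[C@H](C2CCN(S(=O)(=O)c3c4c(cccc4)ccc3)CC2)N)[C@H:4]2C[C@H]2C[C@H]1C#N.c12C(=O)[N:9](C(=O)c2cccc1)[O:2]>>N[C@H](C(=O)N1[C:4]2[C@@H](C2)C[C@H]1C#N)C1CCN(S(c2cccc3ccccc32)(=O)=O)CC1.[OH:2][N:9]1C(c2c(cccc2)C1=O)=O`. On the left, the substrate carries H4 on C4, and C4 is bonded to the amide nitrogen. The phthalimide oxyl has O2 bonded to N9. On the right, O2 bears the former H4 and C4 has lost it, so H4-O2 forms and C4-H4 breaks. The cyano group, the primary amine and the naphthalene sulfonyl group look the same on both sides.

The drawing shows a hydrogen atom transfer to the phthalimide N-oxyl radical.

The forecaster saw the structures, the changing bonds, the method and the questions, and no number. The forecaster pictured C4 as an unusual carbon, both a cyclopropane ring atom and a neighbour of the amide nitrogen. The forecaster reasoned that high s character would make C4-H4 strong. The forecaster thought the radical at C4 would resist flattening. Lone pair donation from the nitrogen should help, and the forecaster argued that the amide carbonyl and the bicyclic framework would limit that help. The forecaster judged the polar effect to be mixed. The electrophilic oxyl oxygen should favour a nitrogen-substituted site, while the forecaster thought the acylated nitrogen and the cyano group would reduce the electron richness of C4. The forecaster expected H4-O2 to be weaker than C4-H4, and it concluded that the barrier should stand above those of benzylic or ordinary alpha-amino positions. The forecaster reasoned that such a step should have a late transition state, with H4 closer to O2 than to C4. C4-H4 should be stretched well beyond its normal length, and H4-O2 should be fairly short.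

Now the energies. The zero is the complex of the two partners, with gas-phase electronic energy. The origin of the geometries and energies is OrbMol v2 (a neural network potential). The potential approximates ωB97M-V with def2-TZVPD. A small network taught on like steps at the potential's target DFT level adjusted the electronic energies and left the geometries unchanged.

The step as drawn carries a 33.4 kcal/mol barrier. The blind guess of 21.0 kcal/mol for the barrier lies 12.4 kcal/mol under the calculated value. For the energy balance of the step, the computation shows a 28.7 kcal/mol reaction energy from the first minimum to the last, with the products together as one complex. The barrier is counted from one conformer and arrangement of the partners, and a lower one may exist.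

On to the geometry, with the breaking bond. The computed structures have a C4-H4 separation of 1.08 Å at the reactant end and C4-H4 at 1.38 Å in the transition structure. The forecast of 1.33 Å for C4-H4 is 0.05 Å shorter than the calculated value.

Then the forming bond. Here the optimised structures show an H4-O2 separation of 0.98 Å at the end of the path and H4-O2 at 1.15 Å in the transition structure. The forecast of 1.18 Å for H4-O2 is 0.03 Å longer than the calculated value. The electronic energies include no zero-point energy, and a hydrogen moves in this step.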